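Look at the step as drawn: `O=[N+]([O-])/[CH:5]=[CH:6]\[CH:4]=[CH:3]/[CH:8]=[C:9]=O>>O=[N+]([O-])[C@@H:5]1[C:9](=O)[CH:8]=[CH:3][CH:4]=[CH:6]1`. C5 carries a nitro group and a hydrogen. At the other end of the chain, C9 is the central carbon of the ketene unit, with its oxygen on it and C8 as its one carbon neighbour. Now read across the arrow. The new bond is C9-C5, C9-C8 drops to a single bond, C8-C3 rises to a double bond, C3-C4 drops to a single bond, C4-C6 rises to a double bond, and C6-C5 drops to a single bond. The product as drawn holds a ring of six atoms.

As drawn, from left to right, this step is a six-electron ring closure of a dienylketene to a cyclohexa-2,4-dienone.

So how high is the barrier? And when you quote it, which kind of energy, which level and which medium do you mean? Fix a convention: energies are given in electronic energy at ωB97M-V/def2-TZVP//B3LYP-D3(BJ)/def2-SVP in the gas phase, unless something else is named, and a barrier is counted from the minimum at the reactant end of the path. Your starting number is a barrier of 14.7 kcal/mol in electronic energy above the minimum at the reactant end of the path at ωB97M-V/def2-TZVP//B3LYP-D3(BJ)/def2-SVP in the gas phase.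

Now walk through the kinds of energy. Zero-point energy is the vibrational energy that a molecule keeps even in its lowest vibrational state. Put that term in and you have a barrier of 14.2 kcal/mol in electronic energy with zero-point energy above the minimum at the reactant end of the path at ωB97M-V/def2-TZVP//B3LYP-D3(BJ)/def2-SVP in the gas phase. What about the geometry's own level? Going from electronic energy to electronic energy with zero-point energy at B3LYP-D3(BJ)/def2-SVP in the gas phase moves the barrier, counted from the minimum at the reactant end of the path, by 0.5 kcal/mol, which counts as about the same. Next comes enthalpy, where you read a barrier of 13.7 kcal/mol in enthalpy above the minimum at the reactant end of the path at ωB97M-V/def2-TZVP//B3LYP-D3(BJ)/def2-SVP in the gas phase. And free energy? There you have a barrier of 15.3 kcal/mol in free energy (harmonic, 1 atm) above the minimum at the reactant end of the path at ωB97M-V/def2-TZVP//B3LYP-D3(BJ)/def2-SVP in the gas phase. Back at the geometry's own level, going from electronic energy to free energy (harmonic, 1 atm) at B3LYP-D3(BJ)/def2-SVP in the gas phase moves the barrier, counted from the minimum at the reactant end of the path, by 0.6 kcal/mol, which counts as about the same. Swap the treatment of the low modes and you arrive at a barrier of 14.9 kcal/mol in free energy (low modes after Grimme, 1 atm) above the minimum at the reactant end of the path at ωB97M-V/def2-TZVP//B3LYP-D3(BJ)/def2-SVP in the gas phase. At the geometry's own level again, going from electronic energy to free energy (low modes after Grimme, 1 atm) at B3LYP-D3(BJ)/def2-SVP in the gas phase moves the barrier, counted from the minimum at the reactant end of the path, by 0.2 kcal/mol, which counts as about the same. One more switch remains, the standard state. The harmonic treatment now gives a barrier of 15.3 kcal/mol in free energy (harmonic, 1 M) above the minimum at the reactant end of the path at ωB97M-V/def2-TZVP//B3LYP-D3(BJ)/def2-SVP in the gas phase, and the low-mode treatment gives a barrier of 14.9 kcal/mol in free energy (low modes after Grimme, 1 M) above the minimum at the reactant end of the path at ωB97M-V/def2-TZVP//B3LYP-D3(BJ)/def2-SVP in the gas phase.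

Now keep the geometries and change the electronic method. Side by side, the barrier in electronic energy above the minimum at the reactant end of the path in the gas phase, always with the saddle point and the minima on both sides as optimised at B3LYP-D3(BJ)/def2-SVP, comes to 12.7 kcal/mol at B3LYP-D3(BJ)/def2-SVP, 11.9 kcal/mol at B3LYP-D3(BJ)/6-31G(d), 12.2 kcal/mol at PBE0-D3(BJ)/def2-SVP and 14.7 kcal/mol at ωB97M-V/def2-TZVP. What does a new basis set do under the same functional? Going from B3LYP-D3(BJ)/def2-SVP to B3LYP-D3(BJ)/6-31G(d)//B3LYP-D3(BJ)/def2-SVP, in electronic energy in the gas phase, moves the barrier, counted from the minimum at the reactant end of the path, by 0.8 kcal/mol, which counts as about the same. And a new functional on the same basis set? Going from B3LYP-D3(BJ)/def2-SVP to PBE0-D3(BJ)/def2-SVP//B3LYP-D3(BJ)/def2-SVP, in electronic energy in the gas phase, moves the barrier, counted from the minimum at the reactant end of the path, by 0.6 kcal/mol, which counts as about the same.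

Last come the solvents, each with two continuum models. For the first solvent, going from the gas phase to a conductor-like polarizable continuum model of acetonitrile at B3LYP-D3(BJ)/def2-SVP, in electronic energy, moves the barrier, counted from the minimum at the reactant end of the path, by 0.3 kcal/mol, which counts as about the same, and going from the gas phase to the SMD (solvation model based on density) continuum model of acetonitrile at B3LYP-D3(BJ)/def2-SVP, in electronic energy, moves the barrier, counted from the minimum at the reactant end of the path, by 0.3 kcal/mol, which counts as about the same. For the second, going from the gas phase to a conductor-like polarizable continuum model of toluene at B3LYP-D3(BJ)/def2-SVP, in electronic energy, moves the barrier, counted from the minimum at the reactant end of the path, by 0.1 kcal/mol, which counts as about the same, and going from the gas phase to the SMD (solvation model based on density) continuum model of toluene at B3LYP-D3(BJ)/def2-SVP, in electronic energy, moves the barrier, counted from the minimum at the reactant end of the path, by 0.2 kcal/mol, which counts as about the same.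

Where does the step lead? It leads to the ring you counted at the start. The step has a reaction energy in electronic energy between the minima at the two ends of the path at B3LYP-D3(BJ)/def2-SVP in the gas phase that comes to -22.3 kcal/mol. It also has a reaction energy in electronic energy between the minima at the two ends of the path at ωB97M-V/def2-TZVP//B3LYP-D3(BJ)/def2-SVP in the gas phase that comes to -26.0 kcal/mol.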